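Two groups frame the reacting atoms in `C1CCC(/[CH:6]=[CH:2]\[CH2:5][O:3][CH:9]=[CH2:8])C1>>C1CCC([C@H:6]([CH2:8][CH:9]=[O:3])[CH:2]=[CH2:5])C1`: a cyclopentyl ring on C6 and an ether oxygen, O3, on C5. The cyclopentyl ring is a saturated ring of five carbons, and it stands outside the bonds that change. In the reactant, C6 and C2 share a carbon-carbon double bond, drawn cis, with the cyclopentyl ring on C6 and the methylene carbon C5 on C2. O3 links C5 to C9, and C9 carries a double bond to the terminal methylene carbon C8. Read along the chain, the reactant is an allyl vinyl ether, with C6, C2 and C5 as the allyl part and C9 and C8 as the vinyl part, the two parts joined through O3.

The product has a different skeleton. C6 keeps the cyclopentyl ring and its hydrogen, and it carries two new carbon groups: a vinyl group made of C2 and C5, and a two-carbon arm, C8 and C9, that ends in an aldehyde. O3 is the aldehyde oxygen on C9. C6 has four different substituents in the product and is drawn with one configuration.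

Setting the two drawings side by side gives the bond changes. C8-C6 forms, joining the two ends of the chain, and O3-C5 breaks, so the oxygen parts from the allyl carbons and stays on C9. C9-O3 rises to a double bond, the aldehyde carbonyl. C5-C2 rises to a double bond, the new vinyl group. C8-C9 drops to a single bond, and C2-C6 drops to a single bond. At the saddle point, C6, C2, C5, O3, C9 and C8 form a ring of six atoms, with the shape of a chair.

Energies are electronic, at B3LYP-D3(BJ)/def2-SVP; the barrier is counted from the minimum at the reactant end of the path; each number in a solvent rests on single points at the gas-phase geometries and is set against the gas phase; 0.5 kcal/mol or less counts as about the same. For this rearrangement the calculation finds a barrier of 26.1 kcal/mol in the gas phase. In acetonitrile the conductor-like model lowers the barrier by 0.8 kcal/mol and SMD lowers it by 0.4 kcal/mol: the second counts as about the same as in the gas phase. In toluene the conductor-like model lowers the barrier by 0.4 kcal/mol and SMD lowers it by 0.2 kcal/mol: both count as about the same as in the gas phase. In the conductor-like model the barrier comes out about the same in acetonitrile and in toluene: 0.4 kcal/mol apart. Charges are IAO charges. The labelled atoms are C6, C2, C5, O3, C9 and C8 as drawn, and at them C8-C6 forms, O3-C5 breaks, C9-O3 and C5-C2 rise to double bonds, and C8-C9 and C2-C6 drop to single bonds. Signs aside, the labelled atoms bear 0.14 e more charge at the transition state than at the reactant end of the path. In every 100 of the 2,962 steps computed alike whose labelled atoms bear over 0.10 e more charge, signs aside, at the transition state, acetonitrile in the conductor-like model lowers the barrier in 71, raises it in 9 and leaves it about the same in 20: this step belongs to the 71 with the lower barrier; in SMD acetonitrile leaves this step's barrier about the same.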